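Exam question: for the step `C[O:8][C:5](=O)[NH:6][CH2:4]C>>C[O:8][CH2:4]C.O=[C:5]=[NH:6]`, which bonds change, what barrier does the step have, and where does it stand among the steps of its class?

One bond has to be made and two have to be broken: C4-O8 forms, C4-N6 breaks and C5-O8 breaks, and N6-C5 rises to a double bond. By its class are meant the steps of two public data sets, computed anew, that share its pattern of bonds formed, broken and changed in order between the same elements.

The reactant is a carbamate. Its centre is the carbonyl carbon C5, which bears the carbonyl oxygen, the nitrogen N6 and the oxygen O8. N6 carries one hydrogen and an ethyl group, joined through the methylene carbon C4 of that group. C4 bears two hydrogens and a methyl group. O8 carries a methyl group. In the reactant, C4 and O8 have no bond between them: they are three bonds apart along the chain through N6 and C5. One molecule enters the step and two leave it, as the ethyl group passes from N6 to O8 and the methoxy oxygen leaves C5. At the saddle point, the reacting atoms C4, N6, C5 and O8 form a ring of four atoms. The other atoms keep their places as drawn: the carbonyl oxygen stays on C5, the hydrogen stays on N6, the methyl group stays on O8, and the methyl group and both hydrogens stay on C4. One product is ethyl methyl ether, in which O8 now bears the ethyl group as well as its methyl group. The other is isocyanic acid, in which C5 now bears two double bonds, one to its oxygen and one to N6.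

The geometries come from B3LYP-D3(BJ)/def2-SVP; the barriers, electronic energies in the gas phase, count from the minimum at the reactant end of the path. The barrier of this step: 90.9 kcal/mol at B3LYP/def2-SVP; 89.5 kcal/mol at B3LYP-D3(BJ)/def2-SVP; the move, -1.4 kcal/mol. The class's own record, 143 steps computed alike: a median move of -0.3 kcal/mol, eight of ten from -1.0 kcal/mol to +0.3 kcal/mol: this step lies under the lower end of that span. The class's median move, -0.3 kcal/mol, is small: what counts on a next step of this class computed alike is the allowance: the barrier at B3LYP/def2-SVP with the median added came within 0.7 kcal/mol of the barrier at B3LYP-D3(BJ)/def2-SVP in eight of ten or more of these steps. For this step the sum is 90.6 kcal/mol and the barrier at B3LYP-D3(BJ)/def2-SVP 89.5 kcal/mol: 1.1 kcal/mol apart, outside the allowance; with nothing added the two barriers lie 1.4 kcal/mol apart; this step is one of the 143 steps counted.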